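`Clc1cccc(-[n:8]2[n:4][cH:9][n:1][n:2]2)c1`

Tetrazole step, notes for later. The ring nitrogen N8 carries the aryl group, a benzene ring with chlorine meta to the point of attachment. N8 has N4 and N2 as its ring neighbours. C9 carries one hydrogen and no other group, and it sits between N4 and N1. N1 is bonded to C9 and N2, and neither N1 nor N2 carries a group. The reactant ring is five-membered, with four nitrogens and one carbon.

The reaction as drawn: `Clc1cccc(-[n:8]2[n:4][cH:9][n:1][n:2]2)c1>>Clc1cccc([N-:8][N+:4]#[CH:9])c1.[N:1]#[N:2]`.

As drawn, from left to right, this step is a loss of dinitrogen from a 2-substituted tetrazole to a nitrile imine.

Two bonds break, C9-N1 and N8-N2. N1 and N2 leave as dinitrogen. N8, N4 and C9 stay on the aryl group as a three-atom chain, drawn with a negative charge on N8 and a positive charge on N4. C9 keeps its hydrogen, and C9-N4 is drawn as a triple bond on the product side, as is N1-N2.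

Before any number, the question is what this costs. From the structures one would expect two things to pull against each other. The forecaster reasoned that forming dinitrogen would keep the step from being prohibitively costly. The forecaster argued that the ring would give up its delocalization and that the nitrile imine would be a high-energy dipole. It concluded that these costs would outweigh the dinitrogen gain, so the step should end uphill. The forecaster assumed that thermal fragmentations of this kind needed forcing conditions. It inferred a barrier that would stay short of making the ring thermally inert.

Here the level is ωB97M-V/def2-TZVP//B3LYP-D3(BJ)/def2-SVP in the gas phase, energies are told in electronic energy and a barrier is measured from the reactant at its lowest located minimum, save where something else is named.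

The calculation finds a barrier that comes to 47.4 kcal/mol in electronic energy above the reactant at its lowest located minimum at ωB97M-V/def2-TZVP//B3LYP-D3(BJ)/def2-SVP in the gas phase.

The blind forecast of 44.0 kcal/mol for the barrier in electronic energy above the reactant at its lowest located minimum at ωB97M-V/def2-TZVP//B3LYP-D3(BJ)/def2-SVP in the gas phase proved 3.4 kcal/mol too low.

The geometries stay fixed for the next comparison.

On the geometries optimised at B3LYP-D3(BJ)/def2-SVP, the saddle point's and those of the minima on both sides, the barrier in electronic energy above the reactant at its lowest located minimum in the gas phase comes to 39.8 kcal/mol at B3LYP-D3(BJ)/def2-SVP, 48.5 kcal/mol at PBE0-D3(BJ)/def2-SVP, 46.3 kcal/mol at PBE0-D3(BJ)/def2-TZVP and 47.4 kcal/mol at ωB97M-V/def2-TZVP.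

Two shifts are worth writing down beside that.

Set against B3LYP-D3(BJ)/def2-SVP, PBE0-D3(BJ)/def2-SVP//B3LYP-D3(BJ)/def2-SVP raises the barrier, counted from the reactant at its lowest located minimum, by 8.7 kcal/mol; both barriers are in electronic energy in the gas phase.

Set against B3LYP-D3(BJ)/def2-SVP, PBE0-D3(BJ)/def2-TZVP//B3LYP-D3(BJ)/def2-SVP raises the barrier, counted from the reactant at its lowest located minimum, by 6.5 kcal/mol; both barriers are in electronic energy in the gas phase.

Solvent comes last.

The barrier, counted from the reactant at its lowest located minimum, rises by 1.6 kcal/mol on the way from the gas phase into a conductor-like polarizable continuum model of acetonitrile, at B3LYP-D3(BJ)/def2-SVP, in electronic energy.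

The barrier, counted from the reactant at its lowest located minimum, rises by 3.1 kcal/mol on the way from the gas phase into the SMD (solvation model based on density) continuum model of acetonitrile, at B3LYP-D3(BJ)/def2-SVP, in electronic energy.

The other solvent comes with the same two models.

The barrier, counted from the reactant at its lowest located minimum, moves by 0.9 kcal/mol on the way from the gas phase into a conductor-like polarizable continuum model of toluene, at B3LYP-D3(BJ)/def2-SVP, in electronic energy: the two values count as about the same.

The barrier, counted from the reactant at its lowest located minimum, rises by 2.4 kcal/mol on the way from the gas phase into the SMD (solvation model based on density) continuum model of toluene, at B3LYP-D3(BJ)/def2-SVP, in electronic energy.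

Now where the step leads.

The step shows a reaction energy that comes to 19.6 kcal/mol in electronic energy between the minima at the two ends of the path at ωB97M-V/def2-TZVP//B3LYP-D3(BJ)/def2-SVP in the gas phase.

It shows a reaction energy that comes to 18.1 kcal/mol in electronic energy between the minima at the two ends of the path at B3LYP-D3(BJ)/def2-SVP in the gas phase.

The products reach a reaction energy that comes to 21.2 kcal/mol in electronic energy between the separate, relaxed molecules of the two sides at ωB97M-V/def2-TZVP//B3LYP-D3(BJ)/def2-SVP in the gas phase.

The blind forecast of 24.0 kcal/mol for the reaction energy in electronic energy between the separate, relaxed molecules of the two sides at ωB97M-V/def2-TZVP//B3LYP-D3(BJ)/def2-SVP in the gas phase proved 2.8 kcal/mol too high.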